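At the saddle point of `COC[C:5](COC)=[S+:2][O-:4].FC(F)(F)[C:1]#[CH:7]>>COC[C:5]1(COC)[S:2][O:4][CH:7]=[C:1]1C(F)(F)F`, the reacting atoms form a ring of five atoms: C5, S2 and O4 from `COCC(COC)=[S+][O-]`, C1 and C7 from `C#CC(F)(F)F`. As drawn, from left to right, this step is a 1,3-dipolar cycloaddition of a sulfine (a thiocarbonyl oxide) to an alkyne.

Which bonds change in that ring? C5 carries two methoxymethyl groups, C1 carries the trifluoromethyl group, and C7 carries a hydrogen. Two new bonds close the ring, C5-C1 and O4-C7. As drawn, C5-S2 drops to a single bond and C1-C7 drops to a double bond.

Where were the structures found? The saddle point and the minima on both sides were optimised once, at B3LYP-D3(BJ)/def2-SVP in the gas phase, and every other level is a single point on those geometries. Two questions stay open. What barrier does each level give for this saddle point? And how far does each number stand from the one at the level of the optimisation?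

Take the barrier. Barriers are counted from the separated molecules; unless something else is named they are given in electronic energy, in the gas phase, at B3LYP-D3(BJ)/def2-SVP. For this step the calculation gives a 4.1 kcal/mol barrier in electronic energy above the separated molecules at B3LYP-D3(BJ)/def2-SVP in the gas phase. The first single point changes the basis set alone and yields a 3.9 kcal/mol barrier in electronic energy above the separated molecules at B3LYP-D3(BJ)/6-31G(d)//B3LYP-D3(BJ)/def2-SVP in the gas phase. A second basis set, again with the functional of the optimisation, brings a 14.8 kcal/mol barrier in electronic energy above the separated molecules at B3LYP-D3(BJ)/def2-TZVP//B3LYP-D3(BJ)/def2-SVP in the gas phase. Three other functionals come next, each with the basis set of that last number. The first of them yields a 14.2 kcal/mol barrier in electronic energy above the separated molecules at PBE0-D3(BJ)/def2-TZVP//B3LYP-D3(BJ)/def2-SVP in the gas phase. The second brings a 16.8 kcal/mol barrier in electronic energy above the separated molecules at M06-2X/def2-TZVP//B3LYP-D3(BJ)/def2-SVP in the gas phase. The third brings a 16.0 kcal/mol barrier in electronic energy above the separated molecules at ωB97M-V/def2-TZVP//B3LYP-D3(BJ)/def2-SVP in the gas phase.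

What separates the two sides of the reaction, taken in the same order? The calculation arrives at a reaction energy of -74.0 kcal/mol in electronic energy between the separate, relaxed molecules of the two sides at B3LYP-D3(BJ)/def2-SVP in the gas phase. With the first change of basis set comes a reaction energy of -72.0 kcal/mol in electronic energy between the separate, relaxed molecules of the two sides at B3LYP-D3(BJ)/6-31G(d)//B3LYP-D3(BJ)/def2-SVP in the gas phase. With the second comes a reaction energy of -53.1 kcal/mol in electronic energy between the separate, relaxed molecules of the two sides at B3LYP-D3(BJ)/def2-TZVP//B3LYP-D3(BJ)/def2-SVP in the gas phase. The three other functionals bring a reaction energy of -61.7 kcal/mol in electronic energy between the separate, relaxed molecules of the two sides at PBE0-D3(BJ)/def2-TZVP//B3LYP-D3(BJ)/def2-SVP in the gas phase, a reaction energy of -60.3 kcal/mol in electronic energy between the separate, relaxed molecules of the two sides at M06-2X/def2-TZVP//B3LYP-D3(BJ)/def2-SVP in the gas phase and a reaction energy of -61.3 kcal/mol in electronic energy between the separate, relaxed molecules of the two sides at ωB97M-V/def2-TZVP//B3LYP-D3(BJ)/def2-SVP in the gas phase.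

That leaves the distance of each barrier from the one at the level of the optimisation. For the first change of basis set, in electronic energy in the gas phase, the change from B3LYP-D3(BJ)/def2-SVP to B3LYP-D3(BJ)/6-31G(d)//B3LYP-D3(BJ)/def2-SVP moves the barrier, counted from the separated molecules, by 0.2 kcal/mol, which counts as about the same. For the second, in electronic energy in the gas phase, the change from B3LYP-D3(BJ)/def2-SVP to B3LYP-D3(BJ)/def2-TZVP//B3LYP-D3(BJ)/def2-SVP raises the barrier, counted from the separated molecules, by 10.8 kcal/mol. Among the three other functionals, in electronic energy in the gas phase, the change from B3LYP-D3(BJ)/def2-SVP to PBE0-D3(BJ)/def2-TZVP//B3LYP-D3(BJ)/def2-SVP raises the barrier, counted from the separated molecules, by 10.1 kcal/mol. Next, in electronic energy in the gas phase, the change from B3LYP-D3(BJ)/def2-SVP to M06-2X/def2-TZVP//B3LYP-D3(BJ)/def2-SVP raises the barrier, counted from the separated molecules, by 12.8 kcal/mol. Last, in electronic energy in the gas phase, the change from B3LYP-D3(BJ)/def2-SVP to ωB97M-V/def2-TZVP//B3LYP-D3(BJ)/def2-SVP raises the barrier, counted from the separated molecules, by 11.9 kcal/mol.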